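`C[C:6]#[N+:5][CH2-:4].C[C:1](C)=[CH:3]C(=O)C(F)(F)F>>C[C:6]1=[N:5][CH2:4][C:1](C)(C)[C@@H:3]1C(=O)C(F)(F)F`

`C[C:6]#[N+:5][CH2-:4].C[C:1](C)=[CH:3]C(F)(F)F>>C[C:6]1=[N:5][CH2:4][C:1](C)(C)[C@@H:3]1C(F)(F)F`

The pair shown is made of two reactions of a single class: each time, from left to right as drawn, a 1,3-dipolar cycloaddition of a nitrile ylide to an alkene.

The trifluoroacetyl member and the trifluoromethyl member both start from the same nitrile ylide, `[CH2-:4][N+:5]#[C:6]C`, a chain of three atoms in which C6 carries a methyl group and is triply bonded to N5, N5 bears a positive formal charge and the methylene end C4 a negative one. The second molecule on each left-hand side is an alkene whose double bond joins C1, which carries two methyl groups, to C3, which carries a hydrogen atom and one substituent. Each right-hand side is a single neutral molecule with a five-membered ring made of C6, N5, C4, C1 and C3. Two bonds are new there: C6-C3 and C4-C1. The C3-C1 double bond drops to a single bond, the triple bond at N5 stands as a double bond to C6, and the formal charges on N5 and C4 are gone. No pair of atoms bonded on the left-hand side is unbonded on the right-hand side. The one group that is changed is the substituent on C3: a trifluoroacetyl group in the trifluoroacetyl member, `C[C:1](C)=[CH:3]C(=O)C(F)(F)F`, and a trifluoromethyl group in the trifluoromethyl member, `C[C:1](C)=[CH:3]C(F)(F)F`. On both sides of each reaction, that group is bonded directly to C3, an atom whose bonds change.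

Either member's reaction energy is a difference between the separate, relaxed molecules of the two sides: right-hand side less left-hand side; which member has the lower, that is the more negative, reaction energy is said only for differences above 1.0 kcal/mol; the reaction energies compared come from the single level B3LYP-D3(BJ)/def2-SVP, for the gas phase; structures are not part of the comparison: reactants and products are those of B3LYP-D3(BJ)/def2-SVP, and so are the harmonic frequencies; the conditions behind a free energy are an ideal gas at 1 atm for each molecule, and 298.15 K; where two molecules become one, the free motion of two is traded for vibration in one, and the entropy so lost puts the reaction energy in free energy above the electronic one.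

Taken in electronic energy, the reaction energy is -64.7 kcal/mol in the trifluoroacetyl member's case and -71.5 kcal/mol in the trifluoromethyl member's; the two differ by 6.8 kcal/mol, with the trifluoromethyl member the lower.

The trifluoroacetyl member has a reaction energy of -44.3 kcal/mol in free energy, the trifluoromethyl member one of -50.2 kcal/mol; the difference comes to 5.9 kcal/mol, and the lower value belongs to the trifluoromethyl member.

Subtracting the trifluoroacetyl member's reaction energy from the trifluoromethyl member's gives the energy of a formal exchange: the trifluoromethyl member's reaction forwards, the trifluoroacetyl member's backwards.

From electronic energy to free energy, +20.4 kcal/mol is the shift of the trifluoroacetyl member's reaction energy and +21.3 kcal/mol that of the trifluoromethyl member's; the difference between the two changes by 0.9 kcal/mol, from -6.8 kcal/mol to -5.9 kcal/mol.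

Within the class (328 counted pairs from 315 reactions), signs aside, the median is 19.5 kcal/mol for a reaction energy's shift and 0.5 kcal/mol for a difference's change, and 0.9 kcal/mol bounds the change in eight pairs out of ten; 225 pairs can be ranked in electronic energy, and in free energy the ranking is unchanged in 198, reversed in none and lost, as too close, in 27; this pair is one of the pairs counted for the class.

Given a further pair from this class, the difference in free energy can be put equal to the one in electronic energy, a rule that is off by 0.9 kcal/mol or less eight times out of ten; the ranking is kept in 198 of 225 ranked pairs; single reaction energies are shifted at least twice as much, 19.5 kcal/mol against 0.5 kcal/mol in the median; the accuracy of the harmonic treatment is not what these counts test.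

Held against that rule, this pair's difference changes by 0.9 kcal/mol, within the rule's 0.9 kcal/mol; and the trifluoromethyl member keeps the lower reaction energy from electronic energy to free energy.

How often such an estimate holds was counted on some computed cases of the class; for further cases it may hold less often.

B3LYP-D3(BJ)/def2-SVP puts the electronic reaction energies too high: on the same geometries ωB97M-V/def2-TZVP gives -72.9 kcal/mol for the trifluoroacetyl member and -77.4 kcal/mol for the trifluoromethyl member.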